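The ring in which the bonds change can be read from the reaction as drawn, `O=C[C:5]([CH:7]=[CH2:3])=[CH2:1].COC(=O)C[CH:8]=[O:4]>>COC(=O)C[C@@H:8]1[CH2:1][C:5](C=O)=[CH:7][CH2:3][O:4]1`: at the saddle point, which is exo, the reacting atoms C1, C5, C7, C3, O4 and C8 form a ring of six atoms. The step drawn here, read from left to right, is a hetero-Diels-Alder reaction of a diene with a heterodienophile.

Which bonds are at stake? Two bonds form, C1-C8 and C3-O4. C1 and C3 are the two methylene ends of `[CH2:3]=[CH:7][C:5](=[CH2:1])C=O`, and C8 and O4 are the carbon and oxygen of the aldehyde group of `COC(=O)C[CH:8]=[O:4]`. C5-C7 rises to a double bond. C1-C5 and C7-C3 each drop to a single bond, and C8-O4 drops to a single bond. The formyl group stays on C5, and the methylene group with the ester stays on C8.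

Where do the structures come from? The saddle point and the minima on both sides were optimised at B3LYP-D3(BJ)/def2-SVP, and every other level that comes up is a single point on those structures.

How high is the barrier at the level of the optimisation, and where do the two ends of the step lie? Unless the sentence names something else, read every energy as electronic energy at B3LYP-D3(BJ)/def2-SVP in the gas phase and every barrier as measured from the separated molecules. The climb to the saddle point comes out as an 18.6 kcal/mol barrier at B3LYP-D3(BJ)/def2-SVP in the gas phase, in electronic energy, above the separated molecules. The step as a whole comes with a -33.5 kcal/mol reaction energy at B3LYP-D3(BJ)/def2-SVP in the gas phase, in electronic energy, between the separate, relaxed molecules of the two sides.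

What does B3LYP/6-31G(d) give on those structures? The calculation gives a 25.9 kcal/mol barrier at B3LYP/6-31G(d)//B3LYP-D3(BJ)/def2-SVP in the gas phase, in electronic energy, above the separated molecules. For the step as a whole there is a -27.4 kcal/mol reaction energy at B3LYP/6-31G(d)//B3LYP-D3(BJ)/def2-SVP in the gas phase, in electronic energy, between the separate, relaxed molecules of the two sides. With B3LYP-D3(BJ)/def2-SVP as the reference, B3LYP/6-31G(d)//B3LYP-D3(BJ)/def2-SVP gives a barrier, counted from the separated molecules, that is 7.3 kcal/mol higher, in electronic energy in the gas phase.

And B3LYP-D3(BJ)/6-31G(d)? The saddle point now carries a 17.7 kcal/mol barrier at B3LYP-D3(BJ)/6-31G(d)//B3LYP-D3(BJ)/def2-SVP in the gas phase, in electronic energy, above the separated molecules. The ends of the step show a -33.1 kcal/mol reaction energy at B3LYP-D3(BJ)/6-31G(d)//B3LYP-D3(BJ)/def2-SVP in the gas phase, in electronic energy, between the separate, relaxed molecules of the two sides. With B3LYP-D3(BJ)/def2-SVP as the reference, B3LYP-D3(BJ)/6-31G(d)//B3LYP-D3(BJ)/def2-SVP moves the barrier, counted from the separated molecules, by no more than 0.9 kcal/mol, in electronic energy in the gas phase: the two values count as about the same.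

Three levels remain, each with its own basis set on one functional. What comes from ωB97X-D/def2-SVP? The climb here is a 22.8 kcal/mol barrier at ωB97X-D/def2-SVP//B3LYP-D3(BJ)/def2-SVP in the gas phase, in electronic energy, above the separated molecules. The step as a whole comes with a -38.9 kcal/mol reaction energy at ωB97X-D/def2-SVP//B3LYP-D3(BJ)/def2-SVP in the gas phase, in electronic energy, between the separate, relaxed molecules of the two sides. With B3LYP-D3(BJ)/def2-SVP as the reference, ωB97X-D/def2-SVP//B3LYP-D3(BJ)/def2-SVP gives a barrier, counted from the separated molecules, that is 4.2 kcal/mol higher, in electronic energy in the gas phase.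

What comes from ωB97X-D/6-311+G(d,p)? Computed on the same structures, the saddle point carries a 24.3 kcal/mol barrier at ωB97X-D/6-311+G(d,p)//B3LYP-D3(BJ)/def2-SVP in the gas phase, in electronic energy, above the separated molecules. The ends of the step show a -33.7 kcal/mol reaction energy at ωB97X-D/6-311+G(d,p)//B3LYP-D3(BJ)/def2-SVP in the gas phase, in electronic energy, between the separate, relaxed molecules of the two sides. With B3LYP-D3(BJ)/def2-SVP as the reference, ωB97X-D/6-311+G(d,p)//B3LYP-D3(BJ)/def2-SVP gives a barrier, counted from the separated molecules, that is 5.7 kcal/mol higher, in electronic energy in the gas phase.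

What, finally, comes from ωB97X-D/def2-TZVP? The climb comes out as a 25.6 kcal/mol barrier at ωB97X-D/def2-TZVP//B3LYP-D3(BJ)/def2-SVP in the gas phase, in electronic energy, above the separated molecules. For the step as a whole there is a -33.1 kcal/mol reaction energy at ωB97X-D/def2-TZVP//B3LYP-D3(BJ)/def2-SVP in the gas phase, in electronic energy, between the separate, relaxed molecules of the two sides. With B3LYP-D3(BJ)/def2-SVP as the reference, ωB97X-D/def2-TZVP//B3LYP-D3(BJ)/def2-SVP gives a barrier, counted from the separated molecules, that is 7.0 kcal/mol higher, in electronic energy in the gas phase.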